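`C[N+:7](=[CH2:1])[N-:3]C(=O)C(F)(F)F.COC(=O)C[C:6]#[CH:8]`

The forecaster's opening thought went to the trifluoroacetyl group on N3 in this step: `C[N+:7](=[CH2:1])[N-:3]C(=O)C(F)(F)F.COC(=O)C[C:6]#[CH:8]>>COC(=O)C[C:6]1=[CH:8][N:3](C(=O)C(F)(F)F)[N:7](C)[CH2:1]1`. The step drawn here, read from left to right, is a 1,3-dipolar cycloaddition of an azomethine imine to an alkyne. Partner A is `[CH2:1]=[N+:7](C)[N-:3]C(=O)C(F)(F)F`, which bears C1, N3 and N7, and partner B is `[CH:8]#[C:6]CC(=O)OC`, which bears C6 and C8.

I read the drawing slowly. N7 carries the formal positive charge and a methyl group, and it stands between C1 and N3. N3 carries the formal negative charge and the trifluoroacetyl group. C6 carries a methylene side chain that ends in the methyl ester. C8 is the terminal alkyne carbon, with its one hydrogen. Two bonds form, C1-C6 and N3-C8. A five-membered ring closes through C1, N7, N3, C8 and C6. That is the map, and I commit to it.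

Now I walk the forecaster's path. The forecaster reasoned that the trifluoroacetyl group would draw electron density out of N3. It argued that partner A would then act as the electrophile at C1. The forecaster judged that partner B should act as the electron donor, and that its internal carbon C6 would pair with C1. The forecaster expected C1-C6 to come in close. It reasoned that N3-C8 should stay clearly longer, because the acylated nitrogen would be a poor nucleophile.

The barrier comes next in that line of thought. The forecaster thought that bending a linear alkyne and a planar dipole would cost a moderate amount of energy. It reasoned that bringing two molecules together would add an entropic penalty on top. The forecaster concluded that the free-energy barrier should come from those two costs. The forecaster pictured the transition state as central.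

I check each item against the calculation, one at a time. I start with the climb. Unless something else is named, barriers are counted from the separated molecules and given in free energy (harmonic, 1 atm), in the gas phase, at ωB97M-V/def2-TZVP//B3LYP-D3(BJ)/def2-SVP. Level after level on the same structures (the saddle point and the minima on both sides, from B3LYP-D3(BJ)/def2-SVP), the barrier in free energy (harmonic, 1 atm) above the separated molecules in the gas phase reads 18.4 kcal/mol at B3LYP-D3(BJ)/def2-SVP, 23.8 kcal/mol at M06-2X/6-311+G(d,p), 25.9 kcal/mol at M06-2X/def2-TZVP, 24.8 kcal/mol at ωB97X-D/6-311+G(d,p) and 25.0 kcal/mol at ωB97M-V/def2-TZVP. The blind forecast of 27.0 kcal/mol for the barrier in free energy (harmonic, 1 atm) above the separated molecules at ωB97M-V/def2-TZVP//B3LYP-D3(BJ)/def2-SVP in the gas phase proved 2.0 kcal/mol too high, which counts as a hit.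

Now the whole step. Across it the calculation has a -42.1 kcal/mol reaction energy in free energy (harmonic, 1 atm) between the separate, relaxed molecules of the two sides at ωB97M-V/def2-TZVP//B3LYP-D3(BJ)/def2-SVP in the gas phase. How many stages does the path have? The path runs in one stage.

I move to the saddle point itself and take one contact at a time. The carbon-carbon contact comes up for inspection. The optimised structure has C1-C6 measuring 2.20 Å at the transition state. The forecast of 2.20 Å for C1-C6 proved exactly right, which counts as a hit.

Then I turn to the carbon-nitrogen contact. The same structure shows N3-C8 measuring 2.28 Å. The forecast of 2.50 Å for N3-C8 proved 0.22 Å too long. For the finished ring, the computed geometry has C1-C6 measuring 1.51 Å at the product end of the path and N3-C8 measuring 1.41 Å.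

How far has each bond come at the saddle point? By bond order is meant the Wiberg bond order in the IAO basis, by charge the IAO charge, at B3LYP-D3(BJ)/def2-SVP. The new contacts carry a C1-C6 bond order of 0.32 at the transition state and an N3-C8 bond order of 0.26. The bonds already present show a C1-N7 bond order of 1.43 and a C6-C8 bond order of 2.52. C1-C6 has made 32% of its change in bond order, and N3-C8 has made 24% of its change in bond order. On average the two forming bonds stand at 28% of their change in bond order. The path has a synchronicity of 0.85 at the transition state. The blind forecast that the transition state would be central does not hold: the transition state is early.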